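`[N-:1]=[N+:7]=[O:2].CO[C:8]1=[CH:4]CCCC1>>CO[C@:8]12CCCC[C@H:4]1[N:1]=[N:7][O:2]2`

`[N-:1]=[N+:7]=[O:2].CC(=O)O[C:8]1=[CH:4]CCCC1>>CC(=O)O[C@:8]12CCCC[C@H:4]1[N:1]=[N:7][O:2]2`

Read from left to right, both reactions drawn here are of one class: each is a 1,3-dipolar cycloaddition of nitrous oxide to an alkene.

Same in both reactions: the partner is nitrous oxide, a three-atom chain N1, N7, O2 with the negative charge drawn on N1 and the positive charge on N7. Same too is the core of the other molecule, a cyclohexene ring whose double bond runs between C8 and C4; C4 carries a hydrogen, C8 carries the substituent. Two bonds form in both the methoxy member and the acetoxy member: O2-C8 and N1-C4. Nitrous oxide adds across the alkene through its two end atoms, with N7 in the middle. As drawn, no bond breaks outright. C8-C4 drops to a single bond, and O2-N7 drops to a single bond. The one group that changes is the substituent on C8: a methoxy group in the methoxy member, an acetoxy group in the acetoxy member. Either way an oxygen of the group is bonded straight to C8, an end of the new bond O2-C8. Each product is a neutral bicycle: a ring of five atoms, C8, O2, N7, N1 and C4, fused along C8-C4 to the six-membered carbocycle. In the product C8 holds its group and O2; C4 holds its hydrogen and N1.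

One set of geometries, from B3LYP-D3(BJ)/def2-SVP, serves both kinds of energy, and the harmonic frequencies come from there too; either member's barrier starts from the separated molecules; the barriers are given at B3LYP-D3(BJ)/def2-SVP, in the gas phase, all of them; no lower barrier is named where the two lie within 1.0 kcal/mol; zero-point-corrected means that the zero-point energy of the harmonic vibrations is added to the electronic energy.

The barriers in electronic energy are 22.9 kcal/mol for the methoxy member and 24.7 kcal/mol for the acetoxy member; between the two lies a gap of 1.8 kcal/mol, the methoxy member being the lower.

The methoxy member's barrier stands at 23.6 kcal/mol and the acetoxy member's at 25.4 kcal/mol in the zero-point-corrected energy: the methoxy member has the lower barrier, by 1.8 kcal/mol.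

With the change of the kind of energy the methoxy member's barrier moves by +0.7 kcal/mol and the acetoxy member's by +0.7 kcal/mol; the gap, the acetoxy member's barrier less the methoxy member's, stays at +1.8 kcal/mol: unchanged to the tenth.

Over 107 counted pairs, made of 124 reactions of this class, the sizes of the moves have these medians: 1.0 kcal/mol for a barrier, 0.1 kcal/mol for a gap; for eight of ten gaps the move is 0.2 kcal/mol or less; where the gap is called in electronic energy, in 56 pairs, the order holds in the zero-point-corrected energy in 54, turns in none and is too close to call in 2; this pair is among those counted.

Should a further pair of this class come up, the gap in the zero-point-corrected energy is estimated as the gap in electronic energy, plus or minus 0.2 kcal/mol in eight cases of ten; a single barrier is another matter: its median move, 1.0 kcal/mol, is at least twice the gap's, 0.1 kcal/mol; none of these numbers says how accurate the harmonic treatment is.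

Worked on this pair: a move of 0.0 kcal/mol, within the allowance of 0.2 kcal/mol; the methoxy member has the lower barrier in electronic energy and in the zero-point-corrected energy alike: the order holds.

How often such an estimate holds was counted on some computed cases of the class; for further cases it may hold less often.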